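`O=[C:9]1[CH2:1][C@@H:6](c2ccccc2F)[CH2:4]1`

In the reactant, two methylene carbons, C1 and C4, flank the carbonyl carbon C9, and the ring carbon across from C9, C6, bears one hydrogen and an aryl group: a benzene ring with a fluorine on the carbon next to the point of attachment. The step as drawn is `O=[C:9]1[CH2:1][C@@H:6](c2ccccc2F)[CH2:4]1>>O=[C:9]=[CH2:1].Fc1ccccc1[CH:6]=[CH2:4]`. As drawn, from left to right, this step is a [2+2] cycloreversion of a cyclobutanone to a ketene and an alkene.

The reactant `O=[C:9]1[CH2:1][CH:6](c2ccccc2F)[CH2:4]1` has a four-membered ring of carbon atoms that runs from C9 through C1, C6 and C4 and back to C9. All four ring bonds are drawn as single bonds. C9 carries the carbonyl oxygen as its one group outside the ring, C1 and C4 carry two hydrogens each, and C6 is the one ring atom with a carbon substituent. The fluorine stands on the aromatic ring, and no reacting atom bears it directly.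

Two ring bonds break, C1-C6 and C4-C9, and they lie opposite each other in the ring. The ring is gone in the products, and its four carbons are shared out in pairs. C1-C9 rises to a double bond, and C9 keeps its oxygen: this pair is the ketene `[CH2:1]=[C:9]=O`, whose C1 bears two hydrogens and no other substituent. C6-C4 rises to a double bond, and C6 keeps its hydrogen and the aryl group: this pair is the alkene `[CH2:4]=[CH:6]c1ccccc1F`, whose C4 is a terminal methylene end.

Both barriers count from the reactant at its lowest located minimum, at B3LYP-D3(BJ)/def2-SVP in the gas phase, with geometries and harmonic frequencies of that level; in this class one molecule passes through the saddle point. Vibrations keep half a quantum each even at absolute zero: the zero-point energy; its change on the way to the saddle point goes into the barrier. 40.7 kcal/mol in electronic energy, 38.6 kcal/mol with zero-point energy: a correction of -2.1 kcal/mol. 44 reactions counted for the class: a median correction of -2.2 kcal/mol, four in five between -2.6 kcal/mol and -2.0 kcal/mol. Among these reactions a correction of -2.2 kcal/mol brought the electronic barrier to the one with zero-point energy, within a margin of 0.4 kcal/mol, in at least four cases in five. What the median correction gives here, 38.5 kcal/mol, misses the computed 38.6 kcal/mol by 0.1 kcal/mol: inside the margin.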